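`c1cc([C:7]([CH:6]=[C:4]=[O:10])=[O:3])ccn1.C[C:1]#[CH:5]>>C[c:1]1[c:4](=[O:10])[cH:6][c:7](-c2ccncc2)[o:3][cH:5]1`

`F[C:7]([CH:6]=[C:4]=[O:10])=[O:3].C[C:1]#[CH:5]>>C[c:1]1[c:4](=[O:10])[cH:6][c:7](F)[o:3][cH:5]1`

Read from left to right, both reactions drawn here are of one class: each is a [4+2] cycloaddition of an alpha-oxoketene with an alkyne to a 4H-pyran-4-one.

Both reactions share the partner propyne, an alkyne whose terminal carbon C5 carries a hydrogen and whose internal carbon C1 carries the methyl group. They also share the reacting chain of the other partner: in the 4-pyridyl member and in the fluoro member alike, the carbonyl oxygen O3 sits on C7, C7 is bonded to C6, which bears a hydrogen, and C6 is double-bonded to the ketene carbon C4, which carries O10. Two new bonds form in each reaction, O3-C5 and C4-C1, and they join the ends of that four-atom chain to the two alkyne carbons. The drawing shows no bond breaking outright. O3-C7 drops to a single bond, C6-C4 drops to a single bond, C7-C6 rises to a double bond, and C5-C1 goes from a triple to a double bond. The one group that is changed is the substituent on C7: a pyridine ring joined through the position opposite its nitrogen in the 4-pyridyl member, a fluorine atom in the fluoro member. C7 forms no new bond to another atom; it stands next to O3, which gains the new bond to C5. Each product is a pyranone, a six-membered ring of five carbons and one oxygen, bearing a ring ketone, a methyl group and the varied group.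

The two barriers have the same kind of zero: the separated molecules; at 1.0 kcal/mol or less a gap counts as too close to call; the energies at both levels rest on the geometries optimised at B3LYP-D3(BJ)/def2-SVP; the barriers are given in electronic energy, in the gas phase.

At B3LYP-D3(BJ)/def2-SVP one finds a barrier of 16.0 kcal/mol for the 4-pyridyl member and of 17.5 kcal/mol for the fluoro member; the 4-pyridyl member's is the lower by 1.5 kcal/mol.

At ωB97M-V/def2-TZVP, the 4-pyridyl member has a barrier of 24.2 kcal/mol and the fluoro member one of 25.7 kcal/mol; the gap is 1.5 kcal/mol, and the lower barrier is the 4-pyridyl member's.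

The 4-pyridyl member's barrier moves by +8.2 kcal/mol from B3LYP-D3(BJ)/def2-SVP to ωB97M-V/def2-TZVP, the fluoro member's by +8.2 kcal/mol; the gap, the fluoro member's barrier less the 4-pyridyl member's, stays at +1.5 kcal/mol: unchanged to the tenth.

For the 301 pairs counted in this class, which 218 reactions make up, by size, the median move is 7.6 kcal/mol for a barrier and 0.5 kcal/mol for a gap, and eight gaps of ten move by 0.9 kcal/mol or less; of the 196 pairs whose gap is called at B3LYP-D3(BJ)/def2-SVP, the order at ωB97M-V/def2-TZVP is the same in 168, the reverse in none and too close to call in 28; the count takes in this pair too.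

For a further pair of this class, the estimate of the gap at ωB97M-V/def2-TZVP is the gap at B3LYP-D3(BJ)/def2-SVP, to within 0.9 kcal/mol in eight cases of ten; against a gap's 0.5 kcal/mol, a barrier's own median move is 7.6 kcal/mol: twice as much or more; what is counted is what the change of level does to a pair's gap, not the error of either level.

Worked on this pair: a move of 0.0 kcal/mol, within the allowance of 0.9 kcal/mol; and the order stands: the lower barrier is the 4-pyridyl member's at B3LYP-D3(BJ)/def2-SVP and at ωB97M-V/def2-TZVP.

How often such an estimate holds was counted on some computed cases of the class; for further cases it may hold less often.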